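Notes to self: atoms before numbers.

`C[C@H]1CC/[C:11](=[O+:8]/[O-:3])N1>>CC1CC[C:11]2(N1)[O:3][O:8]2` is the first reaction, and three of its atoms carry labels. In the reactant `C[C@H]1CC/[C:11](=[O+:8]/[O-:3])N1`, C11 is a ring carbon with a methylene neighbour on one side and the ring nitrogen on the other, and outside the ring it is double-bonded to O8. O8 is the middle atom of the chain that runs from C11 to O3, and it is drawn with a positive formal charge. O3 is the terminal oxygen, bonded to O8 alone and drawn with a negative formal charge. That unit is a carbonyl oxide. It hangs on a saturated five-membered ring of four carbons and one nitrogen. The nitrogen carries a hydrogen, and the ring carbon on its other side carries a methyl group and is the one stereocentre drawn.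

What changes: C11-O3 forms. The result is a three-membered ring of one carbon and two oxygens. C11-O8 drops to a single bond. The link between the two oxygens is there on both sides of the arrow, and no bond breaks. In the product `CC1CC[C:11]2(N1)[O:3][O:8]2` both formal charges are gone, and C11 is a spiro centre with four single bonds, shared by the nitrogen ring and the new peroxide ring. The product is drawn without the stereo mark at the methyl-bearing carbon.

`C[CH:10]=[N+:9]=[N-:2].C=[C:7]=[NH:5]>>C=[C:7]1[NH:5][N:2]=[N:9][CH:10]1C` is the second reaction, with five labelled atoms spread over two molecules. In `C[CH:10]=[N+:9]=[N-:2]`, C10 is the carbon that carries a methyl group and a hydrogen and is double-bonded to N9. N9 is the middle nitrogen, drawn positive, and N2 is the terminal nitrogen, drawn negative and double-bonded to N9. It is a diazoalkane. In `C=[C:7]=[NH:5]`, a ketenimine, C7 is the central carbon of two cumulated double bonds, with a methylene end on one side and N5 on the other. N5 carries a hydrogen.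

What changes: two bonds form. N5-N2 forms between the nitrogen end of the ketenimine and the terminal nitrogen of the diazoalkane, and C10-C7 forms between the two carbons. N5-C7 drops to a single bond, and C10-N9 drops to a single bond too. N2 and N9 are drawn double-bonded on both sides of the arrow. No bond breaks here either. The product `C=[C:7]1[NH:5][N:2]=[N:9][CH:10]1C` is one molecule with a five-membered ring. The ring runs C7, N5, N2, N9, C10 and back to C7. The methylene group stays outside the ring, still double-bonded to C7; the methyl group stays on C10; the hydrogen stays on N5; the formal charges are gone.

Side by side, read off the drawings. Alike: each reactant side holds a three-atom unit drawn with a positive middle atom and a negative terminal atom, each product is drawn free of formal charges, each reaction closes a ring that was absent at the start, and in each the bonds only form or go from double to single, with none broken. Unlike: the elements in the charged unit, oxygens on carbon against nitrogens on carbon; the size of the new ring, three atoms against five; the count of new bonds, one against two; and the spiro junction, which only the first reaction's product has. The first reaction keeps its atoms in one molecule from start to end; the second joins two molecules into one. Hydrogens sit on nitrogen and carbon in both, and each of them has the same neighbour on the two sides of the arrow.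

Counted off the drawings, two molecules go into the second reaction, one into the first reaction; in neither is a hydrogen among the atoms whose bonds form or break.

Now the energies, with the conventions up front. The first reaction's barriers are counted from the minimum at the reactant end of the path, the second's from the separated molecules; all stand at ωB97M-V/def2-TZVP on geometries from B3LYP-D3(BJ)/def2-SVP in the gas phase. Temperature 298.15 K; zero-point and thermal terms from a frequency calculation at B3LYP-D3(BJ)/def2-SVP. How high is the climb to each new ring, told in five kinds of energy? The first reaction's barrier in kcal/mol: electronic energy 19.1; with zero-point energy 18.6; enthalpy 18.4; free energy (harmonic, 1 atm) 18.9; free energy (low modes after Grimme, 1 M) 18.9. For the second reaction, in kcal/mol: 15.1 in electronic energy, 17.1 with zero-point energy, 16.0 as an enthalpy, 29.3 as a free energy (harmonic, 1 atm), 27.4 as a free energy (low modes after Grimme, 1 M).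

A note on the standard state comes next. At 298.15 K a move of the standard state from 1 atm to 1 M takes 1.9 kcal/mol (RT ln 24.46) off a free-energy barrier where two molecules become one saddle point, as in the second reaction; where one species goes in, as in the first reaction, it changes nothing. Apart from the standard state, the last step moves the first reaction's barrier by 0.0 and the second's by 0.0 kcal/mol: the low modes' treatment after Grimme.

For the carbonyl oxide closing on itself and the diazoalkane meeting the ketenimine, from enthalpy to free energy (harmonic, 1 atm) the second reaction's barrier shifts by +13.3 and the first reaction's by +0.5 kcal/mol; 12.8 kcal/mol lies between the two steps, and the higher one is the second reaction's. The carbonyl oxide stays one molecule while C11-O3 forms. The first reaction's step from enthalpy to free energy (harmonic, 1 atm), +0.5 kcal/mol, by its parts: 0.0 from translation, 0.0 from rotation, +0.5 kcal/mol from vibrations. The diazoalkane and the ketenimine are two molecules that become one structure through N5-N2 and C10-C7, the two bonds that form. Of the second reaction's step of +13.3 kcal/mol from enthalpy to free energy (harmonic, 1 atm), translation gives +10.6, rotation +4.9, the vibrations -2.2 kcal/mol. With one molecule that stays one set beside two that become one, of the two steps from enthalpy to free energy, the motion of whole molecules (translation and rotation) gives +15.5 in the second reaction and 0.0 kcal/mol in the first reaction: in the second reaction the vibrations give back a part of what the lost motion costs. For a closure within one molecule paired with a cycloaddition of two, the step from enthalpy to free energy is the higher for the reaction from two molecules, as in 100 of 100 pairs of this kind. At the saddle point the two partners are one structure: what were free motions of two whole molecules are vibrations of one; that costs entropy, and so free energy at 298.15 K.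

For the carbonyl oxide ring closure among its kind, +0.5 kcal/mol is the first reaction's step from enthalpy to free energy; the 9,126 reactions from one molecule have a median of +0.4, with the first tenth at -0.7 and the last at +1.7 kcal/mol: it lies between the two tenths. For the cycloaddition of diazoalkane and ketenimine among its kind, the second reaction's step from enthalpy to free energy, +13.3 kcal/mol, lies between the first and the last tenth of the 2,807 reactions from two molecules: median +12.4, first and last tenth +10.6 and +13.9 kcal/mol. Setting the three-membered ring closure beside the five-membered one, the first reaction's barrier is the higher by 4.0 kcal/mol in electronic energy and the lower by 8.5 kcal/mol in free energy (low modes after Grimme, 1 M): the two have changed places.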